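The structures of `CC(C)[S@@:8](=O)[O:5][C:2](C)(C)[C:4]#[CH:7]>>CC(C)[S@:8](=O)([CH:7]=[C:4]=[C:2](C)C)=[O:5]` put two methyl groups on C2 and bind C2 to O5 and to C4. C4 and C7 are joined by a triple bond, and C7 carries the one hydrogen of that unit. O5 links C2 to S8, and S8 bears an isopropyl group and a second oxygen, drawn with a double bond. On the right-hand side, C7 is bonded directly to S8, the atoms C7, C4 and C2 form a chain of two double bonds, and C2 keeps its two methyl groups. O5 is now doubly bonded to S8, which carries two oxygens and the isopropyl group.

As drawn, from left to right, this step is a [2,3] rearrangement of a propargyl sulfinate to an allenyl sulfone.

As drawn, C7-S8 forms and C2-O5 breaks. In the reactant, C7 and S8 are joined only through the chain of C4, C2 and O5, so the new bond links the two ends of that chain. The drawing also has C4-C2 gaining double-bond character, O5-S8 gaining double-bond character, and C7-C4 going from a triple to a double bond. The drawing settles which atoms change partners; the height of the climb and the place of the transition state on the way are matters for the calculation.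

The setting, unless another is named: electronic energy, B3LYP-D3(BJ)/def2-SVP, the gas phase, with a barrier measured from the minimum at the reactant end of the path. The charges are IAO charges and the bond orders are of Wiberg's kind, in the IAO basis.

The pair to watch along the path is C7-S8 and C2-O5. Once 3% of the stretch of the path in which the bonds change lies behind, the electronic energy at B3LYP-D3(BJ)/def2-SVP in the gas phase has come to 17.8 kcal/mol above the minimum at the reactant end of the path; C7-S8 measures 2.64 Å (bond order 0.06), C2-O5 measures 1.50 Å (0.86).

Where does the transition state lie? The transition state lies at 39% of the stretch of the path in which the bonds change.

How high is the climb to it? The calculation arrives at a barrier that comes to 30.3 kcal/mol above the minimum at the reactant end of the path, in electronic energy at B3LYP-D3(BJ)/def2-SVP in the gas phase. Beside it stands a barrier that comes to 30.7 kcal/mol above the minimum at the reactant end of the path, in electronic energy at ωB97M-V/def2-TZVP//B3LYP-D3(BJ)/def2-SVP in the gas phase.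

How far have the reacting bonds come at the saddle point, taken as a pair? At the transition state the two forming and breaking bonds stand, on average, at 45% of their change in bond order; under 40% counts as early and over 60% as late, so it is central; the per cent of the stretch measures something else, the place on the way. The path runs in one stage.

Beyond the saddle point, C7-S8 and C2-O5 are again the bonds to read. Once 98% of the stretch of the path in which the bonds change lies behind, the electronic energy at B3LYP-D3(BJ)/def2-SVP in the gas phase has come to 12.9 kcal/mol above the minimum at the reactant end of the path; C7-S8 measures 1.88 Å (bond order 0.70), C2-O5 measures 2.42 Å (0.05).

At 98% of that stretch the path is not yet at its end: the energy there lies 14.4 kcal/mol above the minimum at the product end of the path. The step has a reaction energy of -1.5 kcal/mol between the minima at the two ends of the path, in electronic energy at B3LYP-D3(BJ)/def2-SVP in the gas phase. A basis as small as def2-SVP describes oxidised sulfur poorly. With the geometries unchanged, a better level, ωB97M-V/def2-TZVP, gives this step a reaction energy of -13.6 kcal/mol.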